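The reactant side shows a six-membered ring: a urea-type carbonyl carbon flanked by a ring nitrogen bearing hydrogen and a ring nitrogen bearing methyl, then a nitrogen doubly bonded to a ring carbon, then a carbon bearing methyl. The labelled reaction is `CC1N[C:6](=O)[N:8](C)[N:4]=[CH:2]1>>CC1N[C:6](=O)[CH:2]1/[N:4]=[N:8]/C`. The product side shows a four-membered lactam ring with a methyl-capped azo group hanging from it. C6-C2 forms and N8-C6 breaks.

Atom by atom, the IAO charge, at B3LYP-D3(BJ)/def2-SVP, in e at the reactant end of the path, then at the transition state, then at the product end: C6 0.47, 0.43, 0.43; N8 -0.09, -0.04, -0.12; N4 -0.17, -0.11, -0.15; C2 -0.04, -0.21, -0.08.

C2 is the ring carbon drawn with one hydrogen and a double bond to nitrogen, next to the carbon that bears methyl; of the three places it is at the transition state that C2 is most negative: by 0.17 e against the reactant end of the path, by 0.13 e against the product end.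

Once more in the order reactant end of the path, transition state, product end, the bonds that change have these Wiberg orders (IAO basis, at B3LYP-D3(BJ)/def2-SVP): C6-C2 0.02, 0.40, 0.89; N8-C6 1.06, 0.44, 0.01; N8-N4 1.11, 1.68, 1.90; C2-N4 1.84, 1.21, 1.01.

The synchronicity at the transition state is 0.86: it is counted only over the bonds that form or break (C6-C2 and N8-C6), not over those that only change their order, and 1 would mean that all of them have gone through the same share of their change in bond order.

The reacting atoms C6, N8, N4 and C2 make up a ring of four atoms at the transition state. The transition state has a single imaginary frequency of 577i cm-1; of the stretching of the two forming and breaking bonds in that mode C6-C2 makes up the largest share, 65%.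

Two of the changing bonds end at C2, one to the carbonyl carbon C6 and one to the nitrogen N4. Added up over the changing bonds that end at one atom, the Wiberg orders at the reactant end of the path, at the transition state and at the product end come to: C2 (C6-C2 and C2-N4): 1.86, 1.61, 1.90, lowest at the transition state.

Of every 100 labelled atoms, in the steps computed for this set as this one was, that have two or more changing bonds and are more negative at the transition state than at either end of the path, the sum of these bonds' orders is lowest at the transition state, by 0.10 or more against both ends, in 95, neither lowest nor highest by that much in 5, and highest in 0; C2 is one of the 95 with the lowest sum at the transition state.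

For this contraction of the ring around the carbonyl carbon C6, the calculation gives a 79.5 kcal/mol barrier in electronic energy above the minimum at the reactant end of the path at ωB97M-V/def2-TZVP//B3LYP-D3(BJ)/def2-SVP in the gas phase.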